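`CC(C)(C)[C:6](=[CH2:1])[CH2:2][O:8][C:7](C)=[S:5]`

Six atoms, S5, C7, O8, C2, C6 and C1, form the ring of the reacting atoms at the saddle point of the step `CC(C)(C)[C:6](=[CH2:1])[CH2:2][O:8][C:7](C)=[S:5]>>CC(C)(C)[C:6]([CH2:1][S:5][C:7](C)=[O:8])=[CH2:2]`, and that ring is a chair. In the reactant, O8 joins C2 to C7, which carries a methyl group and a double bond to S5. C2 stands on C6, which bears a tert-butyl group and a double bond to the methylene end C1. In the product, S5 is attached to C1, C7 carries a double bond to O8, and the double bond of the allyl unit lies between C6 and C2. Reading the two drawings against each other, S5-C1 forms and O8-C2 breaks. C7-O8 rises to a double bond and S5-C7 drops to a single bond; C2-C6 rises to a double bond and C6-C1 drops to a single bond. The step drawn here, read from left to right, is a concerted [3,3] rearrangement of an O-allylic thiono compound to the S-allylic thiolo compound.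

The saddle point and the minima on both sides were optimised at B3LYP-D3(BJ)/def2-SVP, and every other level in this paragraph is a single point on those geometries. How high is the barrier at the level of the geometries, how much energy does the step release, and what does each other level give for these two quantities? Barriers are counted from the reactant at its lowest located minimum; unless something else is named they are given in electronic energy, in the gas phase, at B3LYP-D3(BJ)/def2-SVP. For the step as drawn, the calculation arrives at a barrier in electronic energy above the reactant at its lowest located minimum at B3LYP-D3(BJ)/def2-SVP in the gas phase that comes to 28.0 kcal/mol. The energy balance of the step is a reaction energy of -11.8 kcal/mol in electronic energy between the reactant and the product, each at its lowest located minimum at B3LYP-D3(BJ)/def2-SVP in the gas phase.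

The first single point uses a different functional and a different basis set. It yields a barrier in electronic energy above the reactant at its lowest located minimum at M06-2X/6-311+G(d,p)//B3LYP-D3(BJ)/def2-SVP in the gas phase that comes to 33.2 kcal/mol. For the whole step it has a reaction energy of -11.2 kcal/mol in electronic energy between the reactant and the product, each at its lowest located minimum at M06-2X/6-311+G(d,p)//B3LYP-D3(BJ)/def2-SVP in the gas phase. With B3LYP-D3(BJ)/def2-SVP as the reference, M06-2X/6-311+G(d,p)//B3LYP-D3(BJ)/def2-SVP gives a barrier, counted from the reactant at its lowest located minimum, that is 5.2 kcal/mol higher, in electronic energy in the gas phase.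

The next level keeps that basis set and uses a different functional. Its result for the saddle point is a barrier in electronic energy above the reactant at its lowest located minimum at ωB97X-D/6-311+G(d,p)//B3LYP-D3(BJ)/def2-SVP in the gas phase that comes to 32.8 kcal/mol. For the whole step it has a reaction energy of -12.8 kcal/mol in electronic energy between the reactant and the product, each at its lowest located minimum at ωB97X-D/6-311+G(d,p)//B3LYP-D3(BJ)/def2-SVP in the gas phase. With B3LYP-D3(BJ)/def2-SVP as the reference, ωB97X-D/6-311+G(d,p)//B3LYP-D3(BJ)/def2-SVP gives a barrier, counted from the reactant at its lowest located minimum, that is 4.8 kcal/mol higher, in electronic energy in the gas phase.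

The last level keeps that functional and has the basis set of the geometries. Its result for the saddle point is a barrier in electronic energy above the reactant at its lowest located minimum at ωB97X-D/def2-SVP//B3LYP-D3(BJ)/def2-SVP in the gas phase that comes to 34.9 kcal/mol. For the whole step it has a reaction energy of -11.0 kcal/mol in electronic energy between the reactant and the product, each at its lowest located minimum at ωB97X-D/def2-SVP//B3LYP-D3(BJ)/def2-SVP in the gas phase. With B3LYP-D3(BJ)/def2-SVP as the reference, ωB97X-D/def2-SVP//B3LYP-D3(BJ)/def2-SVP gives a barrier, counted from the reactant at its lowest located minimum, that is 6.9 kcal/mol higher, in electronic energy in the gas phase.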